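Trust nothing yet but the drawings: the first reaction is `C[CH:1]=[O:12].N[N:9](N)[CH3:3]>>C[C@@H:1]([O:12][CH3:3])[N:9](N)N`, and the second reaction is `CC(C)[C:5]1([CH3:11])N=[CH:4]1.C[C:10]#[CH:2]>>CC(C)[C:5](/N=[CH:4]\[C:10](C)=[CH2:2])=[CH2:11]`. Of the insertion of the acetaldehyde carbonyl into a carbon-nitrogen bond and the opening of a three-membered nitrogen ring by propyne, which has the higher barrier, and by how much does the gap between them change from electronic energy to free energy?

A sceptic recounts the atoms, and begins with the first reaction. The carbonyl partner is acetaldehyde, `C[CH:1]=[O:12]`, with a methyl group and a hydrogen on the carbonyl carbon C1 and the oxygen O12 double-bonded to it. The other partner, `N[N:9](N)[CH3:3]`, has a central nitrogen N9 that carries the methyl carbon C3 and two amino groups. Now check what the arrow demands. C3-N9 breaks, and the methyl group leaves the nitrogen. C3-O12 forms, and that methyl group stands on oxygen. N9-C1 forms, and the carbonyl carbon takes up the nitrogen with both its amino groups. C1-O12 drops to a single bond. The reacting atoms N9, C1, O12 and C3 form a ring of four atoms at the transition state. The product, `C[C@@H:1]([O:12][CH3:3])[N:9](N)N`, has lost its carbonyl: C1 bears a methyl group, a hydrogen, a methoxy group made of O12 and C3, and N9 with its two amino groups. These are four different groups, and the drawing gives C1 a defined configuration. Every hydrogen stays where it started: on the two methyl groups, on C1 and on the two amino groups.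

Now the second reaction, and the same recount. Its ring partner, `CC(C)[C:5]1([CH3:11])N=[CH:4]1`, is a three-membered ring of C5, C4 and a nitrogen, with a double bond from C4 to that nitrogen. C5 carries an isopropyl group and the methyl carbon C11, and H11 is one of the hydrogens on C11. Propyne, `C[C:10]#[CH:2]`, has a triple bond between C10, which bears a methyl group, and C2, which bears a hydrogen. C5-C4 breaks, and the three-membered ring opens. C10-C4 forms, and the propyne carbon C10 is joined to the ring carbon C4. C11-H11 breaks and C2-H11 forms: H11 passes from the methyl carbon to the end of the propyne. C5-C11 rises to a double bond, and C10-C2 drops to a double bond. Six atoms, C2, H11, C11, C5, C4 and C10, form the ring at the transition state. The product, `CC(C)[C:5](/N=[CH:4]\[C:10](C)=[CH2:2])=[CH2:11]`, is an open chain. The bond from the nitrogen to C5 survives, and so does the double bond from that nitrogen to C4. C5 bears the isopropyl group and a methylene end, C11, while C10 bears a methyl group and a methylene end, C2. The other hydrogens sit on the isopropyl group, on C4 and on the methyl group of C10.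

Side by side, the drawings can be counted plainly. In each reaction two bonds form. The first reaction breaks one bond, the second reaction two. A carbonyl is spent in the first reaction, a ring and a triple bond in the second. Oxygen and nitrogen stand among the reacting atoms of the first reaction, carbon and hydrogen among those of the second. Neither drawing has an atom with a formal charge. The two drawings differ in much else. Read for hydrogen at the changing bonds, one or more of the bonds that form or break in the second reaction end at a hydrogen atom, in the first reaction none does; both start from two molecules and end as one; the two are paired because their electronic barriers lie within 5.0 kcal/mol, their heavy atoms within three, they share no molecule and are not of one class.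

All barriers here stand at ωB97M-V/def2-TZVP on geometries from B3LYP-D3(BJ)/def2-SVP in the gas phase; each barrier is counted from the separated molecules. Temperature 298.15 K; zero-point and thermal terms from a frequency calculation at B3LYP-D3(BJ)/def2-SVP.

For the first reaction, in kcal/mol: 60.4 in electronic energy, 62.0 with zero-point energy, 61.1 as an enthalpy, 74.6 as a free energy (harmonic, 1 atm), 72.7 as a free energy (low modes after Grimme, 1 M). The barrier of the second reaction, kind by kind, in kcal/mol: 57.1 (electronic energy), 55.4 (with zero-point energy), 54.7 (enthalpy), 66.6 (free energy, harmonic, 1 atm), 65.2 (free energy, low modes after Grimme, 1 M).

At 298.15 K a move of the standard state from 1 atm to 1 M takes 1.9 kcal/mol (RT ln 24.46) off both free-energy barriers: two molecules become one saddle point in each reaction. What is left of the last step once the standard state is set aside, 0.0 in the first reaction and +0.5 kcal/mol in the second, is the low modes' treatment after Grimme.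

In electronic energy the first reaction's barrier is the higher by 3.3 kcal/mol, in free energy (low modes after Grimme, 1 M) by 7.5 kcal/mol: the gap has grown by 4.2 kcal/mol. Zero-point energy gives +3.3, the step to enthalpy -0.2, the step to free energy +1.6 and the last step -0.5 kcal/mol to the first reaction's barrier less the second's; a plus raises the first reaction's barrier against the second's. Of the four steps zero-point energy moves the gap most; that step leads in 57 of every 100 pairs of this kind (a hydrogen at the changing bonds in one reaction alone; both from two molecules to one) chosen as this one is, computed alike, in which one step leads at all. Adding zero-point energy moves the second reaction's barrier by -1.7 and the first reaction's by +1.6 kcal/mol: the second reaction's step is the lower.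

In the second reaction, C11-H11 breaks on the methyl group that C5 carries beside the isopropyl group. Before anything changes the first reaction has eleven bonds to hydrogen as drawn, the second fifteen. Above 2,500 cm-1 the first reaction has eleven modes in the two separate molecules and eleven at the saddle point, the second fifteen and fourteen; in both the first count equals the number of bonds to hydrogen atoms; C11-H11, the one bond to hydrogen that breaks in the second reaction, stands beside one such mode that is missing at its saddle point; the first reaction has no bond to hydrogen that breaks and keeps every such mode. Of the two zero-point steps the modes above 2,500 cm-1 give +0.6 in the first reaction and -4.6 kcal/mol in the second, the lower in the second reaction; all other modes together give +1.0 in the first and +2.9 kcal/mol in the second. As in 67 of 100 pairs of this kind, the reaction with a hydrogen among the atoms whose bonds form or break has the lower zero-point step; this share is counted over all pairs of the kind, and asks only which zero-point step is the lower. Stretches of bonds to hydrogen make up the modes above 2,500 cm-1; the second reaction's saddle point has one such stretch fewer than the two separate molecules, that of the bond to hydrogen that breaks, and that stretch's zero-point energy comes off the barrier; the modes above 2,500 cm-1 put 5.2 kcal/mol between the two zero-point steps, and all other modes together close 1.9 kcal/mol of that gap again.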